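Three groups sit on the reacting atoms in `C/[N:7]=[C:8](\c1ccc(Br)cc1)[O:5][C:3](C)=O>>C[N:7]([C:8](c1ccc(Br)cc1)=[O:5])[C:3](C)=O`: a methyl group on N7, a para-bromophenyl group on C8 and a methyl group on C3. As drawn, from left to right, this step is a Mumm rearrangement.

The reactant `C/[N:7]=[C:8](/[O:5][C:3](C)=O)c1ccc(Br)cc1` is an isoimide, and the four reacting atoms N7, C8, O5 and C3 form an open chain through it. N7 is double-bonded to C8 and carries its methyl group. C8 is the middle carbon of the unit: it bears the aryl group, the double bond to N7 and a single bond to O5. O5 has two single bonds, one to C8 and one to C3. C3 is the carbonyl carbon of an acetyl group; besides O5 it holds its methyl group and a doubly bonded oxygen that has no label and remains a carbonyl oxygen on both sides of the arrow. The double bond is drawn with a fixed geometry: the methyl group on N7 stands cis to the aryl group on C8 and trans to O5. The one ring in either drawn molecule is the benzene ring, which carries bromine para to C8. N7 and O5 are both attached to C8, so the acetyl group passes between two atoms joined to one carbon.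

Four bonds change. N7-C3 forms and O5-C3 breaks. C8-O5 rises to a double bond, and C8-N7 drops to a single bond. In the product `C[C:3](=O)[N:7](C)[C:8](=[O:5])c1ccc(Br)cc1`, N7 bears three single bonds, to its methyl group, C8 and C3, and O5 is now the carbonyl oxygen of C8: an imide with two carbonyl carbons on one nitrogen.

Counted from the reactant at its lowest located minimum: electronic energies, gas phase, geometries from B3LYP-D3(BJ)/def2-SVP throughout. From B3LYP-D3(BJ)/def2-SVP to B3LYP-D3(BJ)/def2-TZVP this step's barrier goes from 17.3 kcal/mol to 17.9 kcal/mol: by +0.6 kcal/mol. The class's own record, 39 steps computed alike: a median move of 0.0 kcal/mol, eight of ten from -0.5 kcal/mol to +0.5 kcal/mol: this step lies over the upper end of that span. The class's median move, 0.0 kcal/mol, is small: what counts on a next step of this class computed alike is the allowance: the barrier at B3LYP-D3(BJ)/def2-SVP with the median added came within 0.5 kcal/mol of the barrier at B3LYP-D3(BJ)/def2-TZVP in eight of ten or more of these steps. This step's own sum, 17.3 kcal/mol, misses its barrier at B3LYP-D3(BJ)/def2-TZVP by 0.6 kcal/mol: more than the allowance.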